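Bonds to make and break in `CS(=O)(=O)[N:9]=[N+:6]=[N-:8].COC[C:2](C(=O)OC)=[CH2:3]>>COC[C@:2]1(C(=O)OC)[N:8]=[N:6][N:9](S(C)(=O)=O)[CH2:3]1`: N9-C3 and N8-C2 form as new bonds, and N9-N6 and C3-C2 each drop to a single bond, with no atom leaving its partner. The step drawn here, read from left to right, is a 1,3-dipolar cycloaddition of an azide to an alkene.

On the left stands methanesulfonyl azide: a methyl group on sulfur, two oxygens doubly bonded to that same sulfur, and a chain of three nitrogens attached to it through N9. N6 is the middle atom of the chain and carries the formal plus charge. N8 is the end atom of the chain and carries the formal minus charge. Beside it stands the alkene, with its double bond between C2 and C3. C3 is a methylene end with two hydrogens and no other group. C2 has no hydrogen and bears two groups: a methoxymethyl group and a methyl ester group.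

On the right stands a single neutral molecule with no formal charges, built around a five-membered ring. The ring runs C2, N8, N6, N9, C3 and back to C2; its three nitrogens come from the azide and its two carbons from the alkene. N6-N8 is the one double bond in the ring. N9 is bonded to N6, C3 and the sulfur of the methanesulfonyl group. C2 bears the methoxymethyl and methyl ester groups beside its two ring bonds, and the product is drawn with one definite configuration at that carbon.

Each reaction energy is taken between the separate, relaxed molecules of the two sides; the energies are electronic, in the gas phase; both levels are run on one set of geometries, from B3LYP-D3(BJ)/def2-SVP. This step's reaction energy is -24.3 kcal/mol at M06-2X/def2-TZVP and -28.4 kcal/mol at ωB97M-V/def2-TZVP: a shift of -4.1 kcal/mol. Among the 636 steps counted for this class, the shift has a median of -3.4 kcal/mol, eight of ten from -4.0 kcal/mol to -2.8 kcal/mol; this step is among those counted and lies under that span. Given a further step of the class, the reaction energy at ωB97M-V/def2-TZVP is estimated as the one at M06-2X/def2-TZVP less 3.4 kcal/mol, give or take 0.6 kcal/mol (how far that span reaches from its median); it is the shift's spread that the margin measures: how near either level comes to the true value is another matter. Applied to this step, the rule turns -24.3 kcal/mol into -27.7 kcal/mol (less 3.4 kcal/mol), where ωB97M-V/def2-TZVP gives -28.4 kcal/mol, 0.7 kcal/mol away, outside the margin.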